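Start with what the drawings allow. The two reactants are `C/[N:8]=[C:7](C)/[CH:9]=[C:3](/C)[O:4][C:1](=O)c1ccncc1`, the 4-pyridyl member, and `C/[N:8]=[C:7](C)/[CH:9]=[C:3](/C)[O:4][C:1](=O)c1ccoc1`, the 3-furyl member. In each, C1 is a carbonyl carbon bonded to O4 and to a ring, and N8 is an imine nitrogen carrying a methyl group. The whole reaction, here for the 4-pyridyl member, is `C/[N:8]=[C:7](C)/[CH:9]=[C:3](/C)[O:4][C:1](=O)c1ccncc1>>C[N:8](/[C:7](C)=[CH:9]\[C:3](C)=[O:4])[C:1](=O)c1ccncc1`. The acyl group passes from O4 to N8: N8-C1 forms and O4-C1 breaks. Along the chain between them, N8-C7 drops to a single bond, C7-C9 rises to a double bond, C9-C3 drops to a single bond and C3-O4 rises to a double bond. The one difference between the members is the ring, and it sits directly on C1, an atom that both gains and loses a bond. No ring atom is a reacting atom.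

What could a ring at that position do to the barrier? The forecaster pictured N8 adding to C1 while the carbon-oxygen bond to O4 stretched, with negative charge gathering on the carbonyl oxygen. It reasoned that anything making C1 more electrophilic would lower the barrier. The forecaster expected the 3-furyl ring to feed electron density into the carbonyl. It expected the 4-pyridyl ring to pull density away and to help carry the developing charge. The forecaster concluded that the 4-pyridyl member should have the lower barrier, and it also guessed the size of the gap.

Barriers are counted from the reactant at its lowest located minimum; unless something else is named they are given in electronic energy, in the gas phase, at ωB97M-V/def2-TZVP//B3LYP-D3(BJ)/def2-SVP. The blind forecast that the 4-pyridyl member would have the lower barrier holds: the barrier in electronic energy above the reactant at its lowest located minimum at ωB97M-V/def2-TZVP//B3LYP-D3(BJ)/def2-SVP in the gas phase for the 4-pyridyl member, 6.2 kcal/mol, is lower than that for the 3-furyl member, 8.1 kcal/mol. As to the size of the gap, the blind forecast of 1.6 kcal/mol for the gap by which the 4-pyridyl member would lie below the other, both barriers taken in electronic energy above the reactant at its lowest located minimum at ωB97M-V/def2-TZVP//B3LYP-D3(BJ)/def2-SVP in the gas phase, came out 0.3 kcal/mol too small, which counts as a hit. The quantity to keep in view is the difference between the members: the barrier in electronic energy above the reactant at its lowest located minimum at ωB97M-V/def2-TZVP//B3LYP-D3(BJ)/def2-SVP in the gas phase of the 4-pyridyl member lies 1.9 kcal/mol below that of the 3-furyl member.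

Two barriers leave the transition states themselves undescribed, and a sceptic wants those next. By bond order is meant the Wiberg bond order in the IAO basis, at B3LYP-D3(BJ)/def2-SVP. Where does each saddle point stand on the path? The transition state is early in both members. And how far have the two bonds at C1 come, the one forming and the one breaking? The two members are about the same in the mean share of their change in bond order that the two forming and breaking bonds have made, the share of its change in bond order that N8-C1 has made, the share of its change in bond order that O4-C1 has made and the synchronicity, all at the transition state.

Where does the step end? The reaction energy in electronic energy between the separate, relaxed molecules of the two sides at ωB97M-V/def2-TZVP//B3LYP-D3(BJ)/def2-SVP in the gas phase for the 3-furyl member, -8.6 kcal/mol, and that for the 4-pyridyl member, -9.4 kcal/mol, are about the same.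

One question remains: what do the two barriers look like at the level used for the geometries? The barrier in electronic energy above the reactant at its lowest located minimum at B3LYP-D3(BJ)/def2-SVP in the gas phase for the 4-pyridyl member, 5.2 kcal/mol, is lower than that for the 3-furyl member, 6.8 kcal/mol.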